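Read the groups off the drawing: `CC(=O)[N-:5]/[N+:3](C)=[N:2]/C.COC(=O)[CH:7]=[CH2:4]>>COC(=O)[C@H:7]1[N:2](C)[N:3](C)[N:5](C(C)=O)[CH2:4]1`. The step drawn here, read from left to right, is a 1,3-dipolar cycloaddition of an azimine to an alkene.

The azimine `C/[N:2]=[N+:3](\C)[N-:5]C(C)=O` is a chain of three nitrogens. N5, at one end, carries an acetyl group and the formal negative charge. N3, in the middle, carries a methyl group and the formal positive charge. N2, at the other end, carries a methyl group and is drawn with a double bond to N3. The alkene `[CH2:4]=[CH:7]C(=O)OC` is the methyl ester of acrylic acid: C7 bears the ester group and one hydrogen, and C4 is the unsubstituted methylene end. The product `COC(=O)[C@@H:7]1[CH2:4][N:5](C(C)=O)[N:3](C)[N:2]1C` is a neutral five-membered ring of three nitrogens and two carbons. Going round it, the atoms run N2, N3, N5, C4, C7. Two bonds form, N2-C7 and N5-C4. N2-N3 drops to a single bond, and C7-C4 drops to a single bond. The formal charges on N3 and N5 are gone on the product side. The ester-bearing C7 is bonded to the methyl-bearing N2, and the methylene carbon C4 is bonded to the acetyl-bearing N5. C7 is a stereocentre in the product, drawn with one configuration.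

The energies are electronic, in the gas phase; reaction energies are differences between the separate, relaxed molecules of the two sides; one set of geometries, optimised at B3LYP-D3(BJ)/def2-SVP, serves both levels. The reaction energy of this step is -47.4 kcal/mol at M06-2X/def2-TZVP, -49.4 kcal/mol at ωB97M-V/def2-TZVP: a shift of -2.0 kcal/mol. For this class (232 counted steps), the shift has a median of -2.1 kcal/mol, eight of ten from -2.6 kcal/mol to -1.2 kcal/mol; this step is among those counted and lies inside that span. With a further step of this class in hand, take 2.1 kcal/mol off the value at M06-2X/def2-TZVP, and the result estimates its reaction energy at ωB97M-V/def2-TZVP, allowing 0.9 kcal/mol, as far as that span reaches from the median; the margin is on the shift between the two levels alone, not on how accurate either level is. For this step the rule yields -47.4 kcal/mol less 2.1 kcal/mol, that is -49.5 kcal/mol; the value computed at ωB97M-V/def2-TZVP is -49.4 kcal/mol, 0.1 kcal/mol away, inside the margin.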